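I start with the drawing: `c1ccc2c(n(c(N)n2)-c2c([c:9]c(Cl)cc2)OC[CH:4]=[CH2:2])c1>>c1(N)n(c2c(n1)cccc2)-c1c2[c:9]([C@@H:4](CO2)[CH2:2])c(Cl)cc1`. C9 is a ring carbon with an unpaired electron and no hydrogen. One neighbour of C9 carries the chlorine. The other neighbour carries the ether oxygen. From that oxygen a methylene group runs to C4. C4 is the inner carbon of the alkene, and C2 is its terminal carbon.

The reaction is a five-membered ring closure by an aryl radical on an allyl group.

One bond has to form, and that is C4-C9. C2-C4 becomes a single bond. In the product the unpaired electron sits on C2.

What can I get from the structures alone? The forecaster reasoned that aryl radicals are very reactive. It expected a small intrinsic barrier and an early transition state. Rotations about the tether should freeze on closure, and that should add a free energy penalty to the electronic barrier. The forecaster thought a favorable reference minimum might add slightly more. The forming bond should remain long at an early transition state. The forecaster reasoned that the short tether should keep it from being extremely long.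

I commit to the geometry now. The saddle point shows C4-C9 measuring 2.35 Å at the saddle, beside C2-C4 of length 1.34 Å in the transition state. The forecast of 2.32 Å for C4-C9 was 0.03 Å too short.

I set the two sides next to it. The reactant has C2-C4 measuring 1.32 Å in the path's first minimum. The product has C4-C9 measuring 1.52 Å at the product end of the path, beside a C2-C4 length of 1.48 Å at the path's end.

Next I need the height. Concerning the energies, the measure is gas-phase free energy (Grimme's treatment of low modes, 1 atm and 298 K), from the reactant-side minimum. Behind the energies and coordinates stands a neural network potential named OrbMol v2.

The computation returns a 1.7 kcal/mol barrier. The blind forecast of 6.5 kcal/mol for the barrier lay 4.8 kcal/mol too high. The path began from a single starting conformer.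

One question remains: where does the step finish? I find a -35.0 kcal/mol reaction energy, from one end of the path to the other. The potential imitates ωB97M-V in def2-TZVPD.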